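Which bonds have to be made and broken in `O=[C:2]1[CH2:6][C@@H:1](C2CC2)[O:4]1>>O=[C:2]=[CH2:6].C1CC1[CH:1]=[O:4]`?

The step drawn here, read from left to right, is a [2+2] cycloreversion of a beta-lactone to a ketene and a carbonyl compound.

Start with the two bonds that break: C6-C1 and O4-C2. Both belong to the one four-membered ring of the reactant, whose atoms run in the order C2, C6, C1, O4 and back to C2. These two bonds lie opposite each other in that ring and share no atom. No bond forms here between atoms that were apart in the reactant. The remaining two ring bonds, C6-C2 and C1-O4, each join the same pair of atoms on both sides of the arrow.

Now look at what each ring atom carries in the reactant. C2 is the carbonyl carbon of the cyclic ester: it bears a doubly bonded oxygen outside the ring, and its single bonds go to O4 and C6. C6 is a methylene group with two hydrogens, lying between C2 and C1. C1 is the stereocentre of the molecule, bearing one hydrogen and a cyclopropyl group besides its ring bonds to C6 and O4. O4 is the ring oxygen, bridging C1 and C2. The cyclopropyl group and the outer oxygen on C2 take part in none of the listed bond changes.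

On the right stand two separate molecules. In the ketene, C6-C2 rises to a double bond, which leaves C2 with two double bonds, one to its oxygen and one to the methylene end C6. In the aldehyde, C1-O4 rises to a double bond, and C1 keeps its hydrogen and its cyclopropyl group.

B3LYP-D3(BJ)/def2-SVP, gas phase, for energies, geometries and harmonic frequencies alike; in this class one molecule passes through the saddle point, and both barriers count from the reactant at its lowest located minimum. Added here is the change in zero-point energy, the energy that a molecule's vibrations keep even at absolute zero. In electronic energy 53.0 kcal/mol, with zero-point energy 49.8 kcal/mol: this reaction's correction comes to -3.2 kcal/mol. 166 reactions counted for the class: a median correction of -3.0 kcal/mol, four in five between -3.5 kcal/mol and -2.6 kcal/mol. Taking 3.0 kcal/mol off the electronic barrier of each of these reactions gave the one with zero-point energy to within 0.5 kcal/mol in at least four cases in five: the margin to keep. Here: 53.0 kcal/mol less 3.0 kcal/mol leaves 50.0 kcal/mol, against 49.8 kcal/mol computed: 0.2 kcal/mol apart, inside the margin.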